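Two bonds to make and one to break in `N#C[C:1]#[C:5][CH2:6][B:7]1OCCO1.CC[CH:3]=[O:8]>>CC[C@H:3]([C:1](C#N)=[C:5]=[CH2:6])[O:8][B:7]1OCCO1`: C1-C3 forms, B7-O8 forms, C6-B7 breaks. I check the rest of the drawing. C5-C6 rises to a double bond. C1-C5 goes from triple to double. O8-C3 drops to a single bond. The cyano group stays on C1. The five-membered ring on B7 comes through unchanged. C3 becomes a stereocentre in the product as drawn.

The step drawn here, read from left to right, is a propargylboration of an aldehyde, in which the far end of the triple bond takes the carbonyl carbon over a ring of six.

The atoms are settled. What stays open is the height. How high is the saddle point? In which kind of energy? Counted from what? I fix my convention before I quote anything: what follows is electronic energy at ωB97M-V/def2-TZVP on geometries from B3LYP-D3(BJ)/def2-SVP in the gas phase, with each barrier counted from the separated molecules, wherever nothing else is named.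

The step has a barrier of 9.4 kcal/mol above the separated molecules, in electronic energy at ωB97M-V/def2-TZVP//B3LYP-D3(BJ)/def2-SVP in the gas phase. That is my anchor. I change one thing at a time from here.

Zero-point energy comes in next. The calculation puts the step at a barrier of 11.0 kcal/mol above the separated molecules, in electronic energy with zero-point energy at ωB97M-V/def2-TZVP//B3LYP-D3(BJ)/def2-SVP in the gas phase.

Enthalpy is the next kind. I write down a barrier of 9.8 kcal/mol above the separated molecules, in enthalpy at ωB97M-V/def2-TZVP//B3LYP-D3(BJ)/def2-SVP in the gas phase.

Now free energy. The free energy of activation is the gap in free energy between the saddle point and its starting point. I write down a barrier of 26.9 kcal/mol above the separated molecules, in free energy (harmonic, 1 atm) at ωB97M-V/def2-TZVP//B3LYP-D3(BJ)/def2-SVP in the gas phase.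

The low modes are the next thing to treat. Their treatment brings a barrier of 26.1 kcal/mol above the separated molecules, in free energy (low modes after Grimme, 1 atm) at ωB97M-V/def2-TZVP//B3LYP-D3(BJ)/def2-SVP in the gas phase.

The standard state is the last setting to change. With that change I reach a barrier of 24.2 kcal/mol above the separated molecules, in free energy (low modes after Grimme, 1 M) at ωB97M-V/def2-TZVP//B3LYP-D3(BJ)/def2-SVP in the gas phase. The harmonic counterpart is a barrier of 25.0 kcal/mol above the separated molecules, in free energy (harmonic, 1 M) at ωB97M-V/def2-TZVP//B3LYP-D3(BJ)/def2-SVP in the gas phase.

So far I have counted from the separated molecules. The two partners also form a complex, and the count can start there. I redo my anchor from that complex. The step has a barrier of 16.6 kcal/mol above the complex of the two partners, in electronic energy at ωB97M-V/def2-TZVP//B3LYP-D3(BJ)/def2-SVP in the gas phase. The free-energy count I ended on becomes a barrier of 19.8 kcal/mol above the complex of the two partners, in free energy (low modes after Grimme, 1 M) at ωB97M-V/def2-TZVP//B3LYP-D3(BJ)/def2-SVP in the gas phase.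

How far apart do the two zeros lie at the geometry level? I take that question on its own terms. Counted from the complex of the two partners the barrier in electronic energy at B3LYP-D3(BJ)/def2-SVP in the gas phase is 9.6 kcal/mol higher than counted from the separated molecules. Keep basis-set superposition in mind: with a double-zeta basis, partners that sit close use each other's basis functions, so the complex and the saddle point both come out a few kcal/mol too low relative to the separated molecules.

Where does the step lead? It ends in `C=C=C(C#N)[C@@H](CC)OB1OCCO1`. I note a reaction energy that comes to -29.3 kcal/mol between the minima at the two ends of the path, in electronic energy at B3LYP-D3(BJ)/def2-SVP in the gas phase. I close on a reaction energy that comes to -31.1 kcal/mol between the minima at the two ends of the path, in electronic energy at ωB97M-V/def2-TZVP//B3LYP-D3(BJ)/def2-SVP in the gas phase.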